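Start with the drawing, `CC(C)(C)[C:4]1=[CH:3][S:1][C:8](C)(C)[CH:6]=[CH:9]1>>CC(C)(C)/[C:4](=[CH:9]/[CH:6]=[C:8](C)C)[CH:3]=[S:1]`, and ask what sits at the reacting atoms. What does C8 carry? It carries two methyl groups and no hydrogen, and it is bonded to S1 and C6. What lies on the other side of sulfur? S1 is bonded to C3, which carries one hydrogen, and the next ring atom, C4, carries a tert-butyl group. C6 and C9 each carry one hydrogen. You are looking at a ring of six atoms, with C4-C3 and C6-C9 drawn as its two double bonds. As drawn, from left to right, this step is a six-electron ring opening of a 2H-thiopyran, in which the bond from sulfur to the saturated ring carbon breaks, to an open-chain thiocarbonyl compound with a cis middle double bond. Which bonds change? S1-C8 breaks, and the ring opens. S1-C3 rises to a double bond, and C4-C3 drops to a single bond. C9-C4 rises to a double bond, C6-C9 drops to a single bond, and C8-C6 rises to a double bond. What is new in the product? You now have an open chain, with sulfur at one end, bonded to C3 alone, and C8 with its two methyl groups at the other. The geometries come from B3LYP-D3(BJ)/def2-SVP; the barriers, electronic energies in the gas phase, count from the reactant at its lowest located minimum. The barrier of this step: 25.3 kcal/mol at B3LYP-D3(BJ)/def2-SVP; 33.6 kcal/mol at ωB97M-V/def2-TZVP; the move, +8.3 kcal/mol. In its class 290 steps are computed alike, median move +8.0 kcal/mol; the middle eight tenths reach from +7.2 kcal/mol to +8.5 kcal/mol: this step lies inside that span. Take what B3LYP-D3(BJ)/def2-SVP gives for the barrier of a next step computed alike, add the class's median, and the result estimates the ωB97M-V/def2-TZVP barrier within an allowance of 0.8 kcal/mol: the sum lay that near in eight of ten or more of the steps counted. Left as they are, this step's two barriers are 8.3 kcal/mol apart; after the median is added the sum, 33.3 kcal/mol, stands 0.3 kcal/mol away, within the allowance. This step belongs to the 290 steps counted.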